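Start with what sits on the reacting atoms. In `[CH2:2]=[N+:5]=[N-:1]` the carbon C2 carries two hydrogens and no other group. It is double-bonded to N5, and N5 is double-bonded to the end nitrogen N1, which carries no group at all. As drawn, N5 bears the plus charge and N1 the minus charge. In `C[Si](C)(C)C[C:3]#[CH:9]` the triple bond runs between C3 and C9. C9 is the terminal carbon and carries one hydrogen. C3 carries a methylene group, and that methylene group links it to a silicon atom with three methyl groups on it. The silicon stands one carbon away from C3.

Written out with labels, the step is `[CH2:2]=[N+:5]=[N-:1].C[Si](C)(C)C[C:3]#[CH:9]>>C[Si](C)(C)C[C:3]1=[CH:9][CH2:2][N:5]=[N:1]1`. As drawn, from left to right, this step is a 1,3-dipolar cycloaddition of a diazo compound to an alkyne.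

Hold the two sides against each other. Two new bonds are needed: C2-C9 and N1-C3. C9-C3 is drawn triple on the left and double on the right. C2-N5 is drawn double on the left and single on the right. The molecule on the right, `C[Si](C)(C)C[C:3]1=[CH:9][CH2:2][N:5]=[N:1]1`, holds a five-membered ring. The methylene group with its silicon stays on C3, C9 keeps its hydrogen, and C2 keeps its two hydrogens.

Two things cannot be read off the drawing: how high the climb is, and where on the path the transition state sits. For the numbers that come, energies are given in electronic energy at B3LYP-D3(BJ)/def2-SVP in the gas phase, unless something else is named, and a barrier is counted from the complex of the two partners. Likewise, the charges are IAO charges and the bond orders are of Wiberg's kind, in the IAO basis.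

Where does the transition state lie? The transition state comes at 29% of the stretch of the path in which the bonds change. The atoms to look at there are C2 and C9 on one side, N1 and C3 on the other. 29% into the stretch of the path in which the bonds change, the electronic energy at B3LYP-D3(BJ)/def2-SVP in the gas phase stands at 18.9 kcal/mol above the complex of the two partners; C2-C9 is 2.23 Å long (bond order 0.32), N1-C3 is 2.39 Å long (0.23).

How high is the barrier? The calculation finds an 18.9 kcal/mol barrier in electronic energy above the complex of the two partners at B3LYP-D3(BJ)/def2-SVP in the gas phase. Beside it stands a 21.0 kcal/mol barrier in electronic energy above the complex of the two partners at ωB97M-V/def2-TZVP//B3LYP-D3(BJ)/def2-SVP in the gas phase.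

How far have the bond changes come at the transition state? Judged by how far the bond changes have come at the transition state, 26% on average (under 40% early, over 60% late), the transition state is early; the per cent of the stretch says where it lies on the way, which is another measure.

The path has a single stage.

Where do C2-C9 and N1-C3 stand further along the path? 98% into the stretch of the path in which the bonds change, the electronic energy at B3LYP-D3(BJ)/def2-SVP in the gas phase stands at 43.8 kcal/mol below the complex of the two partners; C2-C9 is 1.51 Å long (bond order 1.02), N1-C3 is 1.59 Å long (0.97). The point at 98% of that stretch is not the path's end: its energy stands 5.9 kcal/mol above the minimum at the product end of the path. The step comes to a -49.7 kcal/mol reaction energy in electronic energy between the minima at the two ends of the path at B3LYP-D3(BJ)/def2-SVP in the gas phase.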